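Read the drawing from its two ends, where an oxazole ring and an acetyl group sit on the reacting chain: `C[C:6](=[O:7])[N-:3][N+:4]#[C:5]c1ncco1>>C[c:6]1[o:7][c:5](-c2ncco2)[n:4][n:3]1`. As drawn, from left to right, this step is a ring closure of an N-acyl nitrile imine to a 1,3,4-oxadiazole. On the left stands one open-chain molecule, and the reacting atoms run from O7 through C6, N3 and N4 to C5. The oxazole ring hangs on C5 through its carbon between ring nitrogen and ring oxygen. C6 is the acetyl carbon, bearing the methyl group and a double bond to O7. N3 carries the formal minus charge and N4 the formal plus charge, and C5-N4 is drawn as a triple bond. On the right stands one molecule with no formal charges, an oxadiazole, whose five-membered ring holds two neighbouring nitrogens and one oxygen. The one new bond is C5-O7, which joins the two ends of the chain and closes that ring. No bond between two atoms is gone; the other changes are changes of drawn bond order. With the ring written in alternating single and double bonds, C6-O7 drops to a single bond, N3-C6 rises to a double bond, and C5-N4 goes from triple to double. The two reaction energies told here are taken between the reactant and the product, each at its lowest located minimum, as the product side's energy less the reactant side's; in this class one molecule becomes another; geometries, harmonic frequencies and energies are all computed at B3LYP-D3(BJ)/def2-SVP in the gas phase; free energies are for ideal gases at 298.15 K, each species at 1 atm. For this step the calculation gives a reaction energy of -33.7 kcal/mol in electronic energy and of -28.9 kcal/mol in free energy: its correction is +4.8 kcal/mol. Of this correction +0.8 kcal/mol is zero-point energy and thermal enthalpy and +4.0 kcal/mol the entropy term. For the 14,077 computed steps of whatever class in which one molecule becomes another, the largest with 26 non-hydrogen atoms, the median correction is 0.0 kcal/mol, four in five from -1.7 kcal/mol to +2.8 kcal/mol; so a step of no known class is estimated by its electronic reaction energy unchanged, with 2.8 kcal/mol as the margin. Set apart as this class, 134 counted steps show a median correction of +3.7 kcal/mol, with +3.3 kcal/mol to +4.4 kcal/mol for four in five; the step told here stands over that range. With the class known, add 3.7 kcal/mol to a further step's electronic reaction energy to get the one in free energy, with a margin of 0.7 kcal/mol (how far that range reaches from its median); a margin here is on the correction alone, not on the reaction energy's own accuracy. This step by the coarser rule: -33.7 kcal/mol unchanged, against -28.9 kcal/mol from the calculation, a gap of 4.8 kcal/mol, outside that rule's margin of 2.8 kcal/mol. By the class's median, -33.7 kcal/mol plus 3.7 kcal/mol, the estimate for this step is -30.0 kcal/mol: a gap of 1.1 kcal/mol to the computed -28.9 kcal/mol, outside the class's margin of 0.7 kcal/mol; here the class's rule comes nearer. With the geometries unchanged, a better level, ωB97M-V/def2-TZVP, gives this step an electronic reaction energy of -44.7 kcal/mol.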